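Which bonds change when the substrate and the cyclohexyl azide react in `c1ccc(cc1)-c1n(c(-c2cc(OC)c(cc2)OC2CCCC2)nc1-c1ccccc1)C[C:5]#[CH:6].[N+:2](=[N:4]C1CCCCC1)=[N-:9]>>c1cc(cc(c1OC1CCCC1)OC)-c1n(c(-c2ccccc2)c(n1)-c1ccccc1)C[c:5]1[n:4]([n:2][n:9][cH:6]1)C1CCCCC1`, and how high is the barrier of this step?

C5 carries a methylene group, and that group is bonded to a ring nitrogen of the imidazole. C6 carries one hydrogen and is joined to C5 by a triple bond. In the azide, N4 bears the cyclohexyl ring, N2 is the central nitrogen and N9 is the terminal nitrogen. Read left to right, the step is a cycloaddition of an azide to a terminal alkyne that gives the 1,5-triazole. Two new bonds are drawn: C6-N9 forms and C5-N4 forms. In the product C5, C6, N9, N2 and N4 make up the triazole ring, with the cyclohexyl ring on N4 and the methylene group on C5.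

The forecaster saw the drawings, the changing bonds, the method and the questions, and no number. The forecaster reasoned that the methylene group would insulate the alkyne from the imidazole ring. It expected neither partner to get meaningful orbital help, so the cost of bending the azide and the alkyne should dominate the barrier. The cyclohexyl group on N4 should add a small penalty near the substituent on C5. The forecaster expected a barrier slightly above that of small model systems. It reasoned that the groups on N4 and C5 would keep C5-N4 the longer forming bond. The terminal atoms C6 and N9 should approach more closely, so C6-N9 should be the shorter one. Behind both energies and geometries stands OrbMol v2, a neural network potential. The potential mimics ωB97M-V with def2-TZVPD. Energies and geometries both include a correction from a small network taught on related steps at the potential's target DFT level.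

The optimised transition state has a C6-N9 length of 2.08 Å and C5-N4 at 2.17 Å at the transition state. The forecast of 2.03 Å for C6-N9 proved 0.05 Å too short. The guess of 2.24 Å for C5-N4 lay 0.07 Å too long.

How far have the bonds changed at this geometry? GFN2-xTB gave charges and Wiberg bond orders. The two new bonds show a bond order of 0.31 for C6-N9 at the saddle point and a bond order of 0.25 for C5-N4. Within the partners the calculation yields a bond order of 2.57 for C6-C5, a bond order of 1.48 for N4-N2 and a bond order of 2.06 for N2-N9.

Which partner gives electrons? The substrate has given up electron density at the saddle point, and the cyclohexyl azide has taken up electron density at the transition state.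

How high is the step? On the energies, the scale is gas-phase electronic energy, from the two partners' complex. The climb comes out as a 25.4 kcal/mol barrier. The blind guess of 24.0 kcal/mol for the barrier proved 1.4 kcal/mol too low. For the step as a whole, the computation gives a reaction energy that comes to -68.2 kcal/mol between the two end minima. One conformer and arrangement of the partners was followed, and a lower one may exist.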